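Which bonds have to be made and broken in `CC(C)(C)[S@@:4](=[O:3])[S:6][CH2:9]c1ccc(Cl)cc1>>CC(C)(C)[S:4][OH:3].Clc1ccc([CH:9]=[S:6])cc1`, and what is each molecule on the two sides?

H9-O3 has to be made, and H9-C9 and S6-S4 have to be broken. As drawn, from left to right, this step is a syn elimination of a thiosulfinate over five centres, giving a thiocarbonyl compound and a sulfenic acid.

Take the left side. The thiosulfinate `CC(C)(C)[S@@:4](=[O:3])[S:6][CH2:9]c1ccc(Cl)cc1` has S4 at its centre. S4 bears a tert-butyl group, O3 and S6, and its configuration is given in the drawing. S6 is a sulfur with two neighbours, S4 and C9. C9 is a methylene carbon: it bears H9, a second hydrogen, S6 and a benzene ring, and that ring has a chlorine atom para to C9. The five centres, in ring order, are H9, O3, S4, S6 and C9, and at the transition state these reacting atoms form a ring of five atoms.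

Now the changes beyond the three bonds named above. H9 passes from C9 to O3. C9-S6 rises to a double bond. S4-O3 drops to a single bond.

The right side has two separate molecules. The sulfenic acid `CC(C)(C)[S:4][OH:3]` has the tert-butyl group on S4, S4 joined to O3, and O3 bearing the former H9. No configuration is drawn at S4 in this molecule. The thiocarbonyl compound `[S:6]=[CH:9]c1ccc(Cl)cc1` has S6 as a terminal sulfur on C9, and C9 also bears the second hydrogen and the chlorinated benzene ring.

Both levels are run on one set of geometries, from B3LYP-D3(BJ)/def2-SVP; each reaction energy is taken between the separate, relaxed molecules of the two sides; electronic energies in the gas phase are used throughout.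

This step's reaction energy is 13.8 kcal/mol at B3LYP-D3(BJ)/def2-SVP and 18.1 kcal/mol at ωB97M-V/def2-TZVP: a shift of +4.3 kcal/mol.

In this class, with 96 steps counted, the shift has a median of +4.5 kcal/mol, eight of ten from +2.8 kcal/mol to +6.2 kcal/mol; this step is among those counted and lies inside that span.

For a further step of this class, add 4.5 kcal/mol to its reaction energy at B3LYP-D3(BJ)/def2-SVP to estimate the one at ωB97M-V/def2-TZVP, usually to within 1.7 kcal/mol, that span's farthest reach from its median; the margin is on the shift between the two levels alone, not on how accurate either level is.

Applied to this step, the rule turns 13.8 kcal/mol into 18.3 kcal/mol (plus 4.5 kcal/mol), where ωB97M-V/def2-TZVP gives 18.1 kcal/mol; the difference, 0.2 kcal/mol, is inside the margin; the rule aside, 4.3 kcal/mol separates the value at B3LYP-D3(BJ)/def2-SVP from the value at ωB97M-V/def2-TZVP.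

How often such an estimate holds was counted on some computed cases of the class; for further cases it may hold less often.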